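`COC(=O)[C:3](C#N)=[N+:8]=[N-:4].O=[N+]([O-])[CH:2]=[CH2:5]`

Five atoms carry the whole change: C3, N8 and N4 of `COC(=O)[C:3](C#N)=[N+:8]=[N-:4]`, and C2 and C5 of `[CH2:5]=[CH:2][N+](=O)[O-]`. At the saddle point these reacting atoms form a ring of five, with the ester carbonyl group s-trans to the reacting C3-N8 double bond.

What does each atom bear? C3 holds the ester group and the cyano group and is joined to N8, which is joined to the end nitrogen N4. C2 holds the nitro group; C5 is the methylene end of the alkene.

Which bonds are made? The labelled reaction is `COC(=O)[C:3](C#N)=[N+:8]=[N-:4].O=[N+]([O-])[CH:2]=[CH2:5]>>COC(=O)[C@:3]1(C#N)[N:8]=[N:4][C@H:2]([N+](=O)[O-])[CH2:5]1`. C3-C5 forms, and N4-C2 forms. The carbon that bears the ester and cyano groups therefore joins the methylene end, and the end nitrogen joins the carbon with the nitro group.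

What happens to the bonds already there? C3-N8 drops to a single bond, and C5-C2 drops to a single bond. The product `COC(=O)[C@@:3]1(C#N)[CH2:5][C@@H:2]([N+](=O)[O-])[N:4]=[N:8]1` keeps a double bond between its two nitrogen atoms and has two stereocentres, at C3 and at C2.

Where do the structures come from? The saddle point and the minima on both sides were optimised at B3LYP-D3(BJ)/def2-SVP in the gas phase. Every other level named below is a single point on those geometries.

How high is the barrier, and how does the number differ when the same structures are taken to another level? A convention is needed before any energy: what follows is electronic energy at B3LYP-D3(BJ)/def2-SVP in the gas phase wherever nothing else is named, with each barrier counted from the separated molecules.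

What does the level that shares the name of the geometry's own functional do? In the single-point calculation, set against B3LYP-D3(BJ)/def2-SVP, B3LYP/6-31G(d)//B3LYP-D3(BJ)/def2-SVP raises the barrier, counted from the separated molecules, by 7.4 kcal/mol, both in electronic energy in the gas phase (this shift includes the effect of dropping the dispersion correction).

What does the next level with the geometry's own basis set do? Here, set against B3LYP-D3(BJ)/def2-SVP, PBE0-D3(BJ)/def2-SVP//B3LYP-D3(BJ)/def2-SVP moves the barrier, counted from the separated molecules, by 0.6 kcal/mol, which counts as about the same, both in electronic energy in the gas phase.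

And the third level with that basis set? For it, set against B3LYP-D3(BJ)/def2-SVP, ωB97X-D/def2-SVP//B3LYP-D3(BJ)/def2-SVP raises the barrier, counted from the separated molecules, by 4.1 kcal/mol, both in electronic energy in the gas phase.

What of the one level with a different basis set family member? There, set against B3LYP-D3(BJ)/def2-SVP, M06-2X/def2-TZVP//B3LYP-D3(BJ)/def2-SVP raises the barrier, counted from the separated molecules, by 7.1 kcal/mol, both in electronic energy in the gas phase.

Which barriers stand behind these shifts? The geometry's own level yields an 11.8 kcal/mol barrier in electronic energy above the separated molecules at B3LYP-D3(BJ)/def2-SVP in the gas phase.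

The single points come in the order already used. For the addition across C3 and N4 the calculation finds a 19.2 kcal/mol barrier in electronic energy above the separated molecules at B3LYP/6-31G(d)//B3LYP-D3(BJ)/def2-SVP in the gas phase.

Next comes an 11.2 kcal/mol barrier in electronic energy above the separated molecules at PBE0-D3(BJ)/def2-SVP//B3LYP-D3(BJ)/def2-SVP in the gas phase.

After that stands a 15.9 kcal/mol barrier in electronic energy above the separated molecules at ωB97X-D/def2-SVP//B3LYP-D3(BJ)/def2-SVP in the gas phase.

The remaining single point has a 19.0 kcal/mol barrier in electronic energy above the separated molecules at M06-2X/def2-TZVP//B3LYP-D3(BJ)/def2-SVP in the gas phase.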